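`Cl[C@H:7]1[CH2:3][C@H:4]2[CH:9]=[CH:10][C@@H:2]1[CH:5]=[CH:8]2`

A: Chlorine sits on C7, and C7 is bonded to the methylene carbon C3 and to the bridgehead C2. C3 in turn is bonded to the other bridgehead, C4. Two more bridges run between C2 and C4, each holding one double bond, C9-C10 and C5-C8.

B: So what is the step as drawn?

A: The drawn step is `Cl[C@H:7]1[CH2:3][C@H:4]2[CH:9]=[CH:10][C@@H:2]1[CH:5]=[CH:8]2>>Cl[CH:7]=[CH2:3].[cH:4]1[cH:9][cH:10][cH:2][cH:5][cH:8]1`.

B: Which bonds go?

A: C4-C3 and C2-C7 break. C7-C3 rises to a double bond. The six carbons C2, C10, C9, C4, C8 and C5 end as the ring of benzene, and the two-carbon bridge leaves as vinyl chloride.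

A: As drawn, from left to right, this step is a retro-Diels-Alder loss of an alkene from a bicyclooctadiene to an arene.

B: What would one have expected from the structures alone?

A: The forecaster reasoned that trading two sigma bonds for two pi bonds should cost energy. The forecaster argued that the new benzene ring and the opening of the cage should more than repay that cost. The forecaster expected a step that releases energy. The forecaster reasoned that the transition state would already feel part of the forming ring, and that this should bring the barrier down.

B: How high is the climb, then?

A: Unless something else is named, an energy here is an electronic energy at ωB97M-V/def2-TZVP on geometries from B3LYP-D3(BJ)/def2-SVP in the gas phase, and a barrier is counted from the reactant at its lowest located minimum. On that footing the calculation gives a barrier of 37.6 kcal/mol in electronic energy above the reactant at its lowest located minimum at ωB97M-V/def2-TZVP//B3LYP-D3(BJ)/def2-SVP in the gas phase. Concerning that climb, the blind forecast of 32.0 kcal/mol for the barrier in electronic energy above the reactant at its lowest located minimum at ωB97M-V/def2-TZVP//B3LYP-D3(BJ)/def2-SVP in the gas phase lies 5.6 kcal/mol under the calculated value.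

B: Now the other kinds of energy. What comes first?

A: Zero-point energy is the vibrational energy a molecule keeps even at its lowest level. With it comes a barrier of 35.0 kcal/mol in electronic energy with zero-point energy above the reactant at its lowest located minimum at ωB97M-V/def2-TZVP//B3LYP-D3(BJ)/def2-SVP in the gas phase.

B: Enthalpy?

A: Here we have a barrier of 35.4 kcal/mol in enthalpy above the reactant at its lowest located minimum at ωB97M-V/def2-TZVP//B3LYP-D3(BJ)/def2-SVP in the gas phase.

B: Free energy?

A: The harmonic treatment yields a barrier of 34.6 kcal/mol in free energy (harmonic, 1 atm) above the reactant at its lowest located minimum at ωB97M-V/def2-TZVP//B3LYP-D3(BJ)/def2-SVP in the gas phase.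

B: And the low modes?

A: Those give a barrier of 34.7 kcal/mol in free energy (low modes after Grimme, 1 atm) above the reactant at its lowest located minimum at ωB97M-V/def2-TZVP//B3LYP-D3(BJ)/def2-SVP in the gas phase.

B: The standard state?

A: Changing it brings a barrier of 34.7 kcal/mol in free energy (low modes after Grimme, 1 M) above the reactant at its lowest located minimum at ωB97M-V/def2-TZVP//B3LYP-D3(BJ)/def2-SVP in the gas phase.

B: From where else can the count start?

A: The minimum at the reactant end of the path is a zero of its own, and it carries a barrier of 37.6 kcal/mol in electronic energy above the minimum at the reactant end of the path at ωB97M-V/def2-TZVP//B3LYP-D3(BJ)/def2-SVP in the gas phase.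

B: Where does the step lead?

A: The path ends on a reaction energy of -2.1 kcal/mol in electronic energy between the minima at the two ends of the path at ωB97M-V/def2-TZVP//B3LYP-D3(BJ)/def2-SVP in the gas phase.

B: And the other level?

A: That one has a reaction energy of -7.8 kcal/mol in electronic energy between the minima at the two ends of the path at B3LYP-D3(BJ)/def2-SVP in the gas phase.

B: And the molecules apart?

A: They show a reaction energy of 0.9 kcal/mol in electronic energy between the separate, relaxed molecules of the two sides at ωB97M-V/def2-TZVP//B3LYP-D3(BJ)/def2-SVP in the gas phase. The blind forecast of -20.0 kcal/mol for the reaction energy in electronic energy between the separate, relaxed molecules of the two sides at ωB97M-V/def2-TZVP//B3LYP-D3(BJ)/def2-SVP in the gas phase lies 20.9 kcal/mol under the calculated value.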